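`CC(C)(C)[C@@H:9]1[O:3][O:4][O:7][C@H:6]1C`

C9 carries a tert-butyl group and one hydrogen, and C6 carries a methyl group and one hydrogen, in the reaction `CC(C)(C)[C@@H:9]1[O:3][O:4][O:7][C@H:6]1C>>C/[CH:6]=[O+:7]/[O-:4].CC(C)(C)[CH:9]=[O:3]`. The step drawn here, read from left to right, is a cycloreversion of a primary ozonide to a carbonyl oxide and a carbonyl compound. The reactant `C[C@@H:6]1[O:7][O:4][O:3][C@H:9]1C(C)(C)C` is a five-membered ring of two carbons and three oxygens: C9 is bonded to O3, O3 to O4, O4 to O7, O7 to C6, and C6 to C9. The three oxygens form an unbranched chain between the two carbons, with O4 as its middle atom, and each ring carbon is a stereocentre as drawn. Two ring bonds break, C6-C9 and O4-O3, and these two bonds share no atom. The ring therefore comes apart into two molecules. O3-C9 rises to a double bond in the carbonyl compound `CC(C)(C)C=O`. C6-O7 rises to a double bond in the carbonyl oxide `C/[CH:6]=[O+:7]/[O-:4]`, where O7 now bears a formal positive charge and the terminal O4 a formal negative charge. Both barriers are electronic energies in the gas phase, counted from the reactant at its lowest located minimum, on geometries from B3LYP-D3(BJ)/def2-SVP. At B3LYP-D3(BJ)/def2-SVP this step's barrier is 17.6 kcal/mol, at B3LYP-D3(BJ)/def2-TZVP 18.2 kcal/mol: a move by +0.6 kcal/mol. Its class, 31 steps computed alike, has a median of +0.5 kcal/mol for that change, with eight of ten from -0.2 kcal/mol to +1.3 kcal/mol: this step lies inside that span. In the median the class hardly moves, by +0.5 kcal/mol: what matters is the allowance; what carries over to a next step computed alike is the barrier at B3LYP-D3(BJ)/def2-SVP plus the class's median, with an allowance of 0.8 kcal/mol, as an estimate of the barrier at B3LYP-D3(BJ)/def2-TZVP: in the class itself that held for eight of ten or more of the steps. Left as it stands, this step's 17.6 kcal/mol at B3LYP-D3(BJ)/def2-SVP lies 0.6 kcal/mol from its barrier at B3LYP-D3(BJ)/def2-TZVP; the sum with the median, 18.1 kcal/mol, is 0.1 kcal/mol off, within the allowance. This step belongs to the 31 steps counted.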